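`O=[C:6]1[CH2:3][C@:4](c2ccccc2)(c2ccoc2)[O:8]1`

Notes to self on one saddle point and on what "the barrier" means for it. The reactant is a lactone with a four-membered ring. C4 carries a phenyl group and a furan ring, and it is bonded to the ring oxygen O8 and to the methylene carbon C3. C3 is joined to the carbonyl carbon C6, and C6 is joined to O8, which closes the ring. The reaction as drawn: `O=[C:6]1[CH2:3][C@:4](c2ccccc2)(c2ccoc2)[O:8]1>>O=[C:6]=[O:8].c1ccc([C:4](c2ccoc2)=[CH2:3])cc1`.

The step drawn here, read from left to right, is a loss of carbon dioxide from a beta-lactone ([2+2] cycloreversion to an alkene).

Reading the two sides against each other, C3-C6 breaks and C4-O8 breaks. C3-C4 rises to a double bond in the alkene, and O8-C6 rises to a double bond in the carbon dioxide. Two things are open. How high is the saddle point above the lactone? And how does that height read in each kind of energy?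

What follows is electronic energy at ωB97M-V/def2-TZVP on geometries from B3LYP-D3(BJ)/def2-SVP in the gas phase wherever nothing else is named, with each barrier counted from the reactant at its lowest located minimum. Start with the bare number: the step has a barrier of 32.6 kcal/mol in electronic energy above the reactant at its lowest located minimum at ωB97M-V/def2-TZVP//B3LYP-D3(BJ)/def2-SVP in the gas phase.

Now the kinds of energy, one at a time. With zero-point energy included, the step has a barrier of 30.7 kcal/mol in electronic energy with zero-point energy above the reactant at its lowest located minimum at ωB97M-V/def2-TZVP//B3LYP-D3(BJ)/def2-SVP in the gas phase. Enthalpy is the next stop, and there the climb comes out as a barrier of 30.9 kcal/mol in enthalpy above the reactant at its lowest located minimum at ωB97M-V/def2-TZVP//B3LYP-D3(BJ)/def2-SVP in the gas phase. Free energy in the plain harmonic treatment comes next, with a barrier of 30.5 kcal/mol in free energy (harmonic, 1 atm) above the reactant at its lowest located minimum at ωB97M-V/def2-TZVP//B3LYP-D3(BJ)/def2-SVP in the gas phase.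

Then the soft vibrations. The treatment after Grimme places each vibration's entropy between that of a harmonic oscillator and that of a free rotor, the softer the vibration the closer to the rotor, while zero-point energy and enthalpy stay harmonic. That treatment gives a barrier of 30.4 kcal/mol in free energy (low modes after Grimme, 1 atm) above the reactant at its lowest located minimum at ωB97M-V/def2-TZVP//B3LYP-D3(BJ)/def2-SVP in the gas phase.

The standard state is the last thing to vary. The molar standard state shows a barrier of 30.5 kcal/mol in free energy (harmonic, 1 M) above the reactant at its lowest located minimum at ωB97M-V/def2-TZVP//B3LYP-D3(BJ)/def2-SVP in the gas phase in the harmonic treatment. The low-mode version on that state shows a barrier of 30.4 kcal/mol in free energy (low modes after Grimme, 1 M) above the reactant at its lowest located minimum at ωB97M-V/def2-TZVP//B3LYP-D3(BJ)/def2-SVP in the gas phase.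

Where does the step lead? The lactone ends up as carbon dioxide and the alkene `[CH2:3]=[C:4](c1ccccc1)c1ccoc1`, which keeps the phenyl group and the furan ring on C4.

The step has a reaction energy in electronic energy between the minima at the two ends of the path at ωB97M-V/def2-TZVP//B3LYP-D3(BJ)/def2-SVP in the gas phase that comes to -13.7 kcal/mol.

The path also shows a reaction energy in electronic energy between the minima at the two ends of the path at B3LYP-D3(BJ)/def2-SVP in the gas phase that comes to -17.5 kcal/mol.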